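Start with the drawn structure `O=C(CO)[CH:5]=[O:6]`. C5 is an aldehyde carbon: it carries H5, it is double-bonded to O6, and its other neighbour is a ketone carbonyl carbon, which in turn bears a hydroxymethyl group. The product is `[O-]C(CO)=[C+:5][OH:6]`. There the former H5 sits on O6, C5 is drawn with a positive charge and with a double bond to the former ketone carbon, and the former ketone oxygen is drawn with a negative charge.

Reading one drawing against the other, the hydrogen moves from the carbon to the oxygen next door. C5-H5 breaks, O6-H5 forms, and C5-O6 drops to a single bond, as does the ketone C=O. At the saddle point the reacting atoms C5, H5 and O6 form a ring of three atoms. The hydroxymethyl group has the same bonds in both drawings.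

For anyone who wants to quote a number for this hydrogen shift, two questions are open. How high is the barrier? And how does the value differ when the level of theory is changed while the structures stay those of a single optimisation?

A word on conventions comes before any energy: the level is B3LYP-D3(BJ)/def2-SVP in the gas phase and the energies are given in electronic energy, unless something else is named; a barrier is counted from the minimum at the reactant end of the path.

As for the height of the climb, with the saddle point and the minima on both sides kept as optimised at B3LYP-D3(BJ)/def2-SVP, the barrier in electronic energy above the minimum at the reactant end of the path in the gas phase comes to 87.8 kcal/mol at B3LYP-D3(BJ)/def2-SVP, 87.5 kcal/mol at B3LYP/def2-SVP, 87.2 kcal/mol at M06-2X/def2-TZVP and 85.4 kcal/mol at ωB97M-V/def2-TZVP.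

The same four levels also give the energy of the charge-separated product against the starting aldehyde. The geometry's own level yields a 51.9 kcal/mol reaction energy in electronic energy between the minima at the two ends of the path at B3LYP-D3(BJ)/def2-SVP in the gas phase. Leaving the dispersion term out gives a 51.6 kcal/mol reaction energy in electronic energy between the minima at the two ends of the path at B3LYP/def2-SVP//B3LYP-D3(BJ)/def2-SVP in the gas phase. The next level yields a 49.8 kcal/mol reaction energy in electronic energy between the minima at the two ends of the path at M06-2X/def2-TZVP//B3LYP-D3(BJ)/def2-SVP in the gas phase. The remaining level returns a 48.6 kcal/mol reaction energy in electronic energy between the minima at the two ends of the path at ωB97M-V/def2-TZVP//B3LYP-D3(BJ)/def2-SVP in the gas phase.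

Now the shifts of the barrier against the geometry's own level, in the same order. On the dispersion correction, at B3LYP-D3(BJ)/def2-SVP, in electronic energy, the D3(BJ) dispersion term moves the barrier, counted from the minimum at the reactant end of the path, by 0.3 kcal/mol, which counts as about the same. For the next level, going from B3LYP-D3(BJ)/def2-SVP to M06-2X/def2-TZVP//B3LYP-D3(BJ)/def2-SVP, in electronic energy in the gas phase, moves the barrier, counted from the minimum at the reactant end of the path, by 0.6 kcal/mol, which counts as about the same. For the remaining one, going from B3LYP-D3(BJ)/def2-SVP to ωB97M-V/def2-TZVP//B3LYP-D3(BJ)/def2-SVP, in electronic energy in the gas phase, lowers the barrier, counted from the minimum at the reactant end of the path, by 2.4 kcal/mol.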